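Bonds to make and break, read off `CC[C:8](C)(C)[C:9](=[O:1])[N-:5][Cl:6]>>CC[C:8](C)(C)[N:5]=[C:9]=[O:1].[Cl-:6]`: C8-N5 forms, C8-C9 breaks, N5-Cl6 breaks. As drawn, from left to right, this step is a Hofmann rearrangement of an N-haloamide anion to an isocyanate and a halide ion.

Reading the left side first: C8 is a quaternary carbon carrying an ethyl group and two methyl groups, and its fourth bond goes to the carbonyl carbon C9. N5 stands between C9 and Cl6 and holds the formal negative charge. Now the right side: C8 is tied to N5, and C9 has lost its link to carbon, so it stands between N5 and O1 as the middle atom of the isocyanate. C9-N5 rises to a double bond. The negative charge is now on the free chloride, Cl6. Note to self: the ethyl and methyl groups keep their bonds to C8 throughout; what changes at C8 is the neighbour on its fourth bond.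

Open questions for this one saddle point. How high is it? Does that height stay put when the same structures are scored at other levels? What does the medium do to it? And where does the path end, relative to where it began? One saddle point can carry several quoted barriers, all correct, so the convention goes down here.

Convention for these notes: unless something else is named, barriers are counted from the reactant at its lowest located minimum and given in electronic energy, in a conductor-like polarizable continuum model of water, at ωB97M-V/def2-TZVP//B3LYP-D3(BJ)/ma-def2-SVP (with p functions on hydrogen); the geometries were optimised in that medium too. The saddle point of this step carries a 20.4 kcal/mol barrier at ωB97M-V/def2-TZVP//B3LYP-D3(BJ)/ma-def2-SVP (with p functions on hydrogen) in a conductor-like polarizable continuum model of water, in electronic energy, above the reactant at its lowest located minimum.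

Now hold the structures fixed and vary the level. One set of structures, the saddle point and the minima on both sides as optimised at B3LYP-D3(BJ)/ma-def2-SVP (with p functions on hydrogen), gives a barrier in electronic energy above the reactant at its lowest located minimum in a conductor-like polarizable continuum model of water of 12.3 kcal/mol at B3LYP-D3(BJ)/ma-def2-SVP (with p functions on hydrogen), 13.8 kcal/mol at B3LYP-D3(BJ)/def2-TZVP, 20.5 kcal/mol at M06-2X/def2-TZVP and 20.4 kcal/mol at ωB97M-V/def2-TZVP.

Then the medium, the last thing varied here. Going from the gas phase to a conductor-like polarizable continuum model of water at B3LYP-D3(BJ)/ma-def2-SVP (with p functions on hydrogen), both on the geometries optimised in a conductor-like polarizable continuum model of water, in electronic energy, lowers the barrier, counted from the reactant at its lowest located minimum, by 5.5 kcal/mol. Two further media are on hand for the same comparison. Going from the gas phase to a conductor-like polarizable continuum model of dichloromethane at B3LYP-D3(BJ)/ma-def2-SVP (with p functions on hydrogen), both on the geometries optimised in a conductor-like polarizable continuum model of water, in electronic energy, lowers the barrier, counted from the reactant at its lowest located minimum, by 4.6 kcal/mol. Going from the gas phase to a conductor-like polarizable continuum model of acetonitrile at B3LYP-D3(BJ)/ma-def2-SVP (with p functions on hydrogen), both on the geometries optimised in a conductor-like polarizable continuum model of water, in electronic energy, lowers the barrier, counted from the reactant at its lowest located minimum, by 5.4 kcal/mol.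

That leaves the far end of the path. The step shows a reaction energy of -49.7 kcal/mol at B3LYP-D3(BJ)/ma-def2-SVP (with p functions on hydrogen) in a conductor-like polarizable continuum model of water, in electronic energy, between the minima at the two ends of the path. The step also shows a reaction energy of -41.2 kcal/mol at ωB97M-V/def2-TZVP//B3LYP-D3(BJ)/ma-def2-SVP (with p functions on hydrogen) in a conductor-like polarizable continuum model of water, in electronic energy, between the minima at the two ends of the path.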